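Let us put the parent on the board and look at what sits on each reacting atom: `[CH2:1]=[CH:6][CH:5]=[CH2:3].c1cncc(C[CH:8]=[O:4])c1>>c1cncc(C[C@H:8]2[CH2:1][CH:6]=[CH:5][CH2:3][O:4]2)c1`. C8 is the aldehyde carbon. It carries one hydrogen and a methylene group that leads off to a pyridine ring, and it is double-bonded to O4. On the other side of the drawing stands the diene of the hydrogen member, with two methylene ends, C1 and C3, and with C6 and C5 between them. Two bonds form, C1-C8 and C3-O4, and at the transition state the reacting atoms make a ring of six atoms. As drawn, C8-O4 drops to a single bond, C1-C6 and C5-C3 each drop to a single bond, and C6-C5 rises to a double bond. The aldehyde stays the same in all five members.

What we vary is the group on C3, the atom that bonds to O4 and sits next to C5. C1, the end that bonds to C8, stays a plain methylene end throughout. Beside the parent we write four substituted dienes: the fluoro member `[CH2:1]=[CH:6]/[CH:5]=[CH:3]/F`, the nitro member `[CH2:1]=[CH:6]/[CH:5]=[CH:3]/[N+](=O)[O-]`, the trifluoromethyl member `[CH2:1]=[CH:6]/[CH:5]=[CH:3]/C(F)(F)F` and the chloro member `[CH2:1]=[CH:6]/[CH:5]=[CH:3]/Cl`. Sorting them by the atom attached to C3, we get a halogen in the fluoro and chloro members, a nitrogen with a formal positive charge in the nitro member, and a carbon carrying three fluorines in the trifluoromethyl member. In each product C3 ends up in the ring, bonded to O4 and still bearing its group, as in `Cl[C@@H]1C=CC[C@@H](Cc2cccnc2)O1`.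

What would the structures alone lead us to write down? The forecaster reasoned that the attack of C1 on C8 would be the key event and that C3 would carry positive charge at the transition state. The forecaster argued that the barrier would depend on how electron-rich the diene would be at C1 and how well the group on C3 would tolerate that charge. The forecaster judged that the nitro group would be the worst on both counts. The trifluoromethyl group should pull by induction alone and should do somewhat less damage. The unsubstituted diene would be the neutral reference. The forecaster thought that halogen lone pairs would offset the inductive pull of the halogens. The forecaster mistakenly took chlorine to do this best, though fluorine is the better π donor of the two; on that mistaken premise, fluorine should do it less well but still edge below hydrogen. The forecaster expected that the barriers would run from chloro lowest through fluoro, hydrogen and trifluoromethyl to nitro highest.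

Now a convention for the board: unless something else is named, barriers are counted from the separated molecules and given in electronic energy, in the gas phase, at ωB97M-V/def2-TZVP//B3LYP-D3(BJ)/def2-SVP. The members are compared by their exo transition states, and the endo ones are left out. The blind forecast that the barriers would rise in the order the chloro member, the fluoro member, the hydrogen member, the trifluoromethyl member and the nitro member does not hold: in rising order of the barrier in electronic energy above the separated molecules at ωB97M-V/def2-TZVP//B3LYP-D3(BJ)/def2-SVP in the gas phase: the fluoro member, 20.5 kcal/mol; the chloro member, 22.6 kcal/mol; the hydrogen member, 24.5 kcal/mol, and the trifluoromethyl member, 25.3 kcal/mol, about the same; the nitro member, 28.9 kcal/mol. That leaves us with a range of 8.4 kcal/mol between the lowest and the highest value of the barrier in electronic energy above the separated molecules at ωB97M-V/def2-TZVP//B3LYP-D3(BJ)/def2-SVP in the gas phase in the series.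

Now the reaction energies. In rising order of the reaction energy in electronic energy between the separate, relaxed molecules of the two sides at ωB97M-V/def2-TZVP//B3LYP-D3(BJ)/def2-SVP in the gas phase: the fluoro member, -38.1 kcal/mol; the chloro member, -34.0 kcal/mol, and the nitro member, -33.0 kcal/mol, about the same; the trifluoromethyl member, -29.7 kcal/mol, and the hydrogen member, -28.8 kcal/mol, about the same. Does the reaction energy go along with the barrier here? Among the five members, in six of the eight pairs that differ in both, the lower barrier in electronic energy above the separated molecules at ωB97M-V/def2-TZVP//B3LYP-D3(BJ)/def2-SVP in the gas phase goes with the lower reaction energy between the separate, relaxed molecules of the two sides, in the other two with the higher; in one further pair the barrier differs though the reaction energy does not.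

We turn to the geometry of the saddle points. Reading the two forming distances member by member, we start with 2.05 Å for C1-C8 and 2.05 Å for C3-O4 at the transition state of the hydrogen member, then 2.05 Å for C1-C8 and 2.05 Å for C3-O4 at the transition state of the fluoro member, then 2.07 Å for C1-C8 and 1.96 Å for C3-O4 at the transition state of the nitro member. Beside these we write 2.05 Å for C1-C8 and 2.02 Å for C3-O4 at the transition state of the trifluoromethyl member and 2.00 Å for C1-C8 and 2.08 Å for C3-O4 at the transition state of the chloro member. And the C3-O4 distance at the transition state: does it go along with the barrier? Among the five members, in every pair that differs in both, the lower barrier in electronic energy above the separated molecules at ωB97M-V/def2-TZVP//B3LYP-D3(BJ)/def2-SVP in the gas phase goes with the longer C3-O4 distance at the transition state; in four further pairs the barrier differs though that distance does not.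

Next come the bond orders. The bond orders are of Wiberg's kind, in the IAO basis, at B3LYP-D3(BJ)/def2-SVP. How evenly do the two forming bonds change across the members? In rising order of the synchronicity at the transition state: the chloro member, 0.75, and the fluoro member, 0.78, about the same; the hydrogen member, 0.86, and the trifluoromethyl member, 0.87, and the nitro member, 0.89, about the same. The two halogen members deserve a separate look: at the transition state of the fluoro member, C1-C8 is further along than C3-O4, and at the transition state of the chloro member, C1-C8 is further along than C3-O4.

How far has each transition state come? In the parent, on average the two forming bonds stand at 42% of their change in bond order at the transition state of the hydrogen member, and the transition state of the hydrogen member is central. With fluorine on C3, on average the two forming bonds stand at 38% of their change in bond order at the transition state of the fluoro member, and the transition state of the fluoro member is early. For the nitro diene, on average the two forming bonds stand at 42% of their change in bond order at the transition state of the nitro member, and the transition state of the nitro member is central. For the trifluoromethyl diene, on average the two forming bonds stand at 42% of their change in bond order at the transition state of the trifluoromethyl member, and the transition state of the trifluoromethyl member is central. With chlorine on C3, on average the two forming bonds stand at 40% of their change in bond order at the transition state of the chloro member, and the transition state of the chloro member is central.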